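`CC(C)(C)[N:7]=[N+:3]=[N-:1].CN(C)[CH:4]=[CH2:6]`

A ring of five atoms, N1, N3, N7, C6 and C4, is where the bonds change in `CC(C)(C)[N:7]=[N+:3]=[N-:1].CN(C)[CH:4]=[CH2:6]>>CN(C)[C@@H:4]1[N:1]=[N:3][N:7](C(C)(C)C)[CH2:6]1`. Three of the five belong to tert-butyl azide, a straight chain of nitrogens. N7 carries the tert-butyl group, N3 stands in the middle with a formal plus charge, and N1 sits at the free end with a formal minus charge. The other two belong to an alkene. C4 carries one hydrogen and a dimethylamino group, attached through that group's nitrogen, while C6 is a methylene end with two hydrogens. N7-C6 forms, joining the nitrogen with the tert-butyl group to the methylene end, and N1-C4 forms, joining the free end of the chain to the carbon with the dimethylamino group. In the same step, C6-C4 drops to a single bond and N7-N3 drops to a single bond. The product is a closed ring of five atoms, with the formal charges on N3 and N1 gone and one double bond in the ring, between N1 and N3.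

We have computed 33 reactions of this reaction's class ourselves and counted them into a card (the numbers of one class's reactions, counted together); as drawn, each of them is a 1,3-dipolar cycloaddition of an azide to an alkene; all of them pair an azide with a monosubstituted alkene; of each the card counts the path that bonds the substituted carbon of the alkene to the terminal nitrogen of the azide. A barrier counts from the separated molecules; all energies are electronic, at ωB97M-V/def2-TZVP//B3LYP-D3(BJ)/def2-SVP in the gas phase. The card's barriers: median 18.4 kcal/mol; eight in ten from 16.0 kcal/mol to 23.8 kcal/mol. As an estimate for a member left out, the median of the others has a mean absolute error of 2.7 kcal/mol; for 45% of the members it lies within two kcal/mol. Left out in its turn, this reaction is given 18.4 kcal/mol. For this reaction the calculation gives a barrier of 27.5 kcal/mol. Among the card's barriers this one lies over the upper end of the span that holds eight of ten. At 9.1 kcal/mol too low, the estimate's miss is larger than the card's mean error of 2.7 kcal/mol. At the saddle point, in eight of ten of the card's reactions N7-C6 measures between 2.03 Å and 2.17 Å; the card's estimate is 2.11 Å, the calculated length 2.05 Å; in eight of ten of the card's reactions N1-C4 measures between 2.13 Å and 2.25 Å; the card's estimate is 2.20 Å, the calculated length 2.15 Å. N1-C4 is the longer of the two forming bonds in the card's estimate and in the calculation alike.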